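Take the step as drawn, and read it from the left: `O=C(C(F)(F)F)[C:6]1=[CH:1][CH2:9][CH2:8][CH:5]=[CH:2]1.N#C/[CH:4]=[CH:10]/C#N>>O=C(C(F)(F)F)[c:6]1[cH:1][cH:9][cH:8][cH:5][cH:2]1.N#C[CH2:4][CH2:10]C#N`. As drawn, from left to right, this step is a transfer of two hydrogens from a dihydroarene to an alkene, drawn as one step.

What sits on and next to the reacting atoms? In the ring molecule, you find C9 and C8 as neighbouring methylene carbons, with H9 on C9 and H8 on C8. C9 is bonded to C1 and C8 to C5, and both C1 and C5 are alkene carbons. The trifluoroacetyl group stands on C6, which is joined to C1 by a double bond; the other double bond of the ring is C5-C2. Across from this ring, C4 and C10 are the two carbons of a double bond, and each bears one hydrogen and one cyano group.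

What are these molecules, then? On the left you have a six-membered cyclohexadiene ketone and an alkene dinitrile. On the right you have a benzene ring carrying the same trifluoroacetyl group, and a saturated dinitrile in which C4 and C10 are methylene carbons.

Which bonds are new? H9-C4 and H8-C10 form. Which are gone? H9-C9 and C8-H8 break: H9 passes from C9 to C4, and H8 passes from C8 to C10. C4-C10 drops to a single bond. In the ring, C9-C8, C9-C1, C8-C5 and C2-C6 each gain double-bond character, while C5-C2 and C6-C1, drawn double on the left, become bonds of the benzene ring.

The energies are electronic, in the gas phase; by reaction energy is meant the difference between the separate, relaxed molecules of the two sides; one set of geometries, optimised at B3LYP-D3(BJ)/def2-SVP, serves both levels. From M06-2X/def2-TZVP to ωB97M-V/def2-TZVP this step's reaction energy goes from -38.2 kcal/mol to -37.8 kcal/mol: a shift of +0.4 kcal/mol. For this class (42 counted steps), the same change of level shifts the reaction energy by +0.6 kcal/mol in the median, by +0.4 kcal/mol to +0.8 kcal/mol in eight of ten; this step is among those counted and lies at the lower end of that span. For a further step of this class, the reaction energy at ωB97M-V/def2-TZVP is estimated as the one at M06-2X/def2-TZVP plus 0.6 kcal/mol, usually to within 0.2 kcal/mol, that span's farthest reach from its median; it is the shift's spread that the margin measures: how near either level comes to the true value is another matter. This step by the rule: -38.2 kcal/mol plus 0.6 kcal/mol comes to -37.6 kcal/mol; the calculation at ωB97M-V/def2-TZVP has -37.8 kcal/mol, 0.2 kcal/mol away, inside the margin.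

How often such an estimate holds was counted on some computed cases of the class; for further cases it may hold less often.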